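`C1CC([S@:4]([CH2:2][CH:3]=[CH2:5])=[O:9])C1`

Let us start at the sulfur on the board. S4 carries O9, a cyclobutyl group and the methylene carbon C2 of an allyl chain. C2 is joined to C3, and C3 is double-bonded to the terminal carbon C5. Here is the reaction as we draw it: `C1CC([S@:4]([CH2:2][CH:3]=[CH2:5])=[O:9])C1>>C1CC([S:4][O:9][CH2:5][CH:3]=[CH2:2])C1`.

The step drawn here, read from left to right, is a [2,3]-sigmatropic rearrangement of an allylic sulfoxide or selenoxide (the Mislow-Evans type).

Reading the two sides, we see that C5-O9 forms and C2-S4 breaks. C3-C2 rises to a double bond, C5-C3 drops to a single bond, and S4-O9 drops to a single bond. The cyclobutyl group stays on S4 on both sides. At the transition state the reacting atoms form a ring of five atoms.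

What should we make of this from the structures alone? The forecaster reasoned that the sulfur-oxygen bond would be strongly polarized and the oxygen a good nucleophile toward the alkene end. It thought the breaking carbon-sulfur bond would be weak. The forecaster judged that the cyclobutyl group would neither help nor hinder the transition state much. It expected the sulfoxide side to be the favoured one, and it expected the forward step to be uphill.

Now we need numbers. Unless something else is named, an energy here is an electronic energy at ωB97M-V/def2-TZVP on geometries from B3LYP-D3(BJ)/def2-SVP in the gas phase, and a barrier is counted from the reactant at its lowest located minimum.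

How high is the saddle point? The calculation arrives at a barrier of 27.8 kcal/mol in electronic energy above the reactant at its lowest located minimum at ωB97M-V/def2-TZVP//B3LYP-D3(BJ)/def2-SVP in the gas phase.

The blind forecast of 24.0 kcal/mol for the barrier in electronic energy above the reactant at its lowest located minimum at ωB97M-V/def2-TZVP//B3LYP-D3(BJ)/def2-SVP in the gas phase lies 3.8 kcal/mol under the calculated value.

Let us walk through the kinds of energy. Adding the zero-point energy brings us to a barrier of 27.2 kcal/mol in electronic energy with zero-point energy above the reactant at its lowest located minimum at ωB97M-V/def2-TZVP//B3LYP-D3(BJ)/def2-SVP in the gas phase. Enthalpy comes next, with a barrier of 26.7 kcal/mol in enthalpy above the reactant at its lowest located minimum at ωB97M-V/def2-TZVP//B3LYP-D3(BJ)/def2-SVP in the gas phase. The harmonic treatment then gives a barrier of 28.2 kcal/mol in free energy (harmonic, 1 atm) above the reactant at its lowest located minimum at ωB97M-V/def2-TZVP//B3LYP-D3(BJ)/def2-SVP in the gas phase. Treating the low modes after Grimme yields a barrier of 27.8 kcal/mol in free energy (low modes after Grimme, 1 atm) above the reactant at its lowest located minimum at ωB97M-V/def2-TZVP//B3LYP-D3(BJ)/def2-SVP in the gas phase.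

A standard state tells us at which concentration of a dissolved species its free energy is counted. On the molar footing we have a barrier of 28.2 kcal/mol in free energy (harmonic, 1 M) above the reactant at its lowest located minimum at ωB97M-V/def2-TZVP//B3LYP-D3(BJ)/def2-SVP in the gas phase. The low-mode treatment on that footing gives a barrier of 27.8 kcal/mol in free energy (low modes after Grimme, 1 M) above the reactant at its lowest located minimum at ωB97M-V/def2-TZVP//B3LYP-D3(BJ)/def2-SVP in the gas phase.

Where does the step lead? The path closes with a reaction energy in electronic energy between the minima at the two ends of the path at ωB97M-V/def2-TZVP//B3LYP-D3(BJ)/def2-SVP in the gas phase that comes to 2.2 kcal/mol. We also note a reaction energy in electronic energy between the minima at the two ends of the path at B3LYP-D3(BJ)/def2-SVP in the gas phase that comes to -7.2 kcal/mol. The separate molecules give a reaction energy in electronic energy between the separate, relaxed molecules of the two sides at ωB97M-V/def2-TZVP//B3LYP-D3(BJ)/def2-SVP in the gas phase that comes to 2.4 kcal/mol.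

The blind forecast of 7.0 kcal/mol for the reaction energy in electronic energy between the separate, relaxed molecules of the two sides at ωB97M-V/def2-TZVP//B3LYP-D3(BJ)/def2-SVP in the gas phase lies 4.6 kcal/mol over the calculated value.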